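`CC(C)(OC(F)(F)F)[C:6]#[CH:9].C[S:4][OH:3]>>CC(C)(OC(F)(F)F)[C:6](=[CH2:9])[S@@:4](C)=[O:3]`

`CC(C)(c1cccc(Cl)c1)[C:6]#[CH:9].C[S:4][OH:3]>>CC(C)(c1cccc(Cl)c1)[C:6](=[CH2:9])[S@@:4](C)=[O:3]`

The two reactions shown share their class: either one, taken from left to right as drawn, is a syn addition of a sulfenic acid to an alkyne over five centres, giving the vinyl sulfoxide.

The left-hand side of the trifluoromethoxy member and of the 3-chlorophenyl member holds the same sulfenic acid: a methyl group on S4, S4 joined to O3, and H3 on O3. Beside it stands a terminal alkyne in each case, with C9 as the end carbon, carrying one hydrogen, and C6 as the inner carbon of the triple bond. C6 is attached to a carbon that bears two methyl groups. The right-hand side of each reaction is one molecule, the vinyl sulfoxide. It has two new bonds that the left-hand side lacks: C9-H3 on the end carbon and C6-S4 on the inner carbon. The O3-H3 bond is gone. C9-C6 is a triple bond on the left and is drawn as a double bond on the right, and the sulfur-oxygen bond is drawn single on the left and double on the right.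

One group differs. In the trifluoromethoxy member, the carbon with the two methyl groups carries the trifluoromethoxy group, bound through its oxygen. In the 3-chlorophenyl member, that carbon carries the 3-chlorophenyl ring, bound through a ring carbon. Either group sits one carbon away from C6, on the neighbour of C6, and it has that same place on the right-hand side, where C6 holds S4.

Two reaction energies within 1.0 kcal/mol of each other are too close to call; otherwise the more negative one is named as the lower; neither the level nor the medium changes: each number is a reaction energy at B3LYP-D3(BJ)/def2-SVP in the gas phase; neither kind of energy has structures of its own: structures and harmonic frequencies are those of B3LYP-D3(BJ)/def2-SVP; for both members the reaction energy is taken between the separate, relaxed molecules of the two sides, right-hand side less left-hand side; free energy is meant at 298.15 K, with each molecule as an ideal gas at 1 atm; a product that is one molecule has less free motion than the two reactants had, and only the free energy counts that loss of entropy. For the reaction energy in electronic energy the calculation returns -29.4 kcal/mol for the trifluoromethoxy member and -27.6 kcal/mol for the 3-chlorophenyl member; the difference comes to 1.8 kcal/mol, and the lower value belongs to the trifluoromethoxy member. In free energy, -13.0 kcal/mol is computed as the reaction energy of the trifluoromethoxy member, -10.7 kcal/mol as that of the 3-chlorophenyl member; the two differ by 2.3 kcal/mol, with the trifluoromethoxy member the lower. The 3-chlorophenyl member's reaction energy less the trifluoromethoxy member's equals the energy of an exchange on paper, in which the 3-chlorophenyl member's reaction runs forwards and the trifluoromethoxy member's backwards. The step from electronic energy to free energy changes the reaction energy of the trifluoromethoxy member by +16.4 kcal/mol and that of the 3-chlorophenyl member by +16.9 kcal/mol; with its sign, the difference is +1.8 kcal/mol before and +2.3 kcal/mol after the change, 0.5 kcal/mol apart. For 279 counted pairs from 200 reactions of the class, a pair's difference changes by a median of 0.4 kcal/mol, against 14.5 kcal/mol for a reaction energy alone, both as sizes; in eight pairs out of ten the change is 0.7 kcal/mol or less; a lower member is named in electronic energy in 191 pairs; in free energy that member stays lower in 178, gives way in none, and the call is too close in 13; the pairs counted for the class include this pair. If a pair is a new one of this class, no correction is applied: the difference in electronic energy is taken over in free energy, and eight times out of ten that misses by 0.7 kcal/mol or less; in 178 of the 191 ranked pairs the lower member stays the same; a difference changes by 0.4 kcal/mol in the median, a reaction energy on its own shifts by 14.5 kcal/mol: at least twice as much; whether the harmonic treatment is right in itself, these counts do not say. This pair's own difference changes by 0.5 kcal/mol between the two settings, within the rule's 0.7 kcal/mol; in electronic energy as in free energy, the lower reaction energy belongs to the trifluoromethoxy member.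

How often such an estimate holds was counted on some computed cases of the class; for further cases it may hold less often.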